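`COC[C:1](=[O:8])/[CH:3]=[C:9](/C(F)(F)F)[O:4][SiH3:5]`

On C9 sits a trifluoromethyl group and on C1 a methoxymethyl group, joined through its methylene carbon. Between these two carbons stands C3, which carries one hydrogen and no further group. The silyl group, Si5 with its three hydrogens, sits on O4. The reaction as drawn is `COC[C:1](=[O:8])/[CH:3]=[C:9](/C(F)(F)F)[O:4][SiH3:5]>>COC/[C:1]([O:8][SiH3:5])=[CH:3]/[C:9](C(F)(F)F)=[O:4]`.

As drawn, from left to right, this step is a 1,5-shift of a silyl group between the two oxygens of a silyl enol ether of a 1,3-dicarbonyl compound.

What is the reactant, atom by atom? In `COC[C:1](=[O:8])/[CH:3]=[C:9](\[O:4][SiH3:5])C(F)(F)F`, C1 is a ketone carbon, double-bonded to O8. C3 and C9 are joined by a carbon-carbon double bond, and O4 stands between C9 and Si5 with a single bond to each. The silyl enol ether therefore lies at the end of the chain that bears the trifluoromethyl group, and the ketone lies at the end that bears the methoxymethyl group.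

What is the product? In `COC/[C:1](=[CH:3]/[C:9](=[O:4])C(F)(F)F)[O:8][SiH3:5]`, the two functions have changed ends. C9 is now the ketone carbon, double-bonded to O4 and bearing the trifluoromethyl group. C1 bears the methoxymethyl group, is double-bonded to C3, and carries O8, which in turn carries Si5.

Which bonds form and which break? One bond of each kind is drawn: O8-Si5 forms and O4-Si5 breaks. Si5 thus passes from O4 to O8, and it keeps its three hydrogens.

What happens along the chain that links the two oxygens? The atoms O4, C9, C3, C1 and O8 keep their neighbours, and the drawn bonds among them are redistributed. O8-C1 drops to a single bond. C1-C3 rises to a double bond. C3-C9 drops to a single bond. C9-O4 rises to a double bond.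

What stays as it was? The trifluoromethyl group, the methoxymethyl group and the hydrogen on C3 appear unchanged on both sides of the arrow. Each side has one ketone and one silyl enol ether. The two ends of the step differ in the carbon that bears the silylated oxygen: C9, with its trifluoromethyl group, in the reactant, and C1, with its methoxymethyl group, in the product.

How far a bond has come means the share that it has made of its change in Wiberg bond order between the path's two ends; energies are electronic, at B3LYP-D3(BJ)/def2-SVP, in the gas phase, counted from the minimum at the reactant end of the path. 6.5 kcal/mol is the barrier, +0.2 kcal/mol the reaction energy. The saddle point in numbers: O8-Si5 1.93 Å (bond order 0.45) and O4-Si5 1.92 Å (bond order 0.46).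

49%: so far, on the mean, the two forming and breaking bonds have come at the saddle point; over 49 steps of the class, computed alike, the median is 50%, and the middle eight tenths run from 49% to 50%: this step lies at the lower edge of that span, within a point of its end. Cut in two at their median reaction energy, +0.7 kcal/mol, these steps stand so: the less uphill half has its saddle points at a median of 50%, the other half at 50%: within a point of each other: in this class the two halves do not part; this step is of the less uphill half. Its class beside two others computed alike, in the order of their median reaction energies; each gives that median and the median of how far the bonds have come at the saddle points: a [4+2] cycloaddition of an alpha-oxoketene with an alkyne to a 4H-pyran-4-one, 292 steps: -58.4 kcal/mol, 24%; a gas-phase addition of the O-H bond of a single water or alcohol molecule across a carbonyl oxide, 79 steps: -31.0 kcal/mol, 27%; this step's class, 49 steps: +0.7 kcal/mol, 50%. A next step of this step's class has one point to allow for around the class's median: eight of ten or more of its steps keep within that.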